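What stands on the first side, as drawn? Two molecules. One is `N/C=C/O`, with labels `N/[CH:9]=[CH:6]/[OH:3]`. It has a carbon-carbon double bond between C9 and C6, an amino group on C9 and a hydroxyl group on C6. The oxygen of that hydroxyl group is O3 and its hydrogen is H3. The other molecule is `C=CC`, with labels `C[CH:5]=[CH2:4]`. It is an alkene of three carbons whose double bond lies between C5, which bears the methyl group, and the methylene carbon C4. No bond joins the two molecules.

The labels are carried from one step into the next, so that an atom has one label throughout. Where a molecule has several like atoms, which of them gets the label is our convention, no finding. From the first structure to the last, by the labels: C4-H3, C9-C5, C4-C6, C6-C5 and O3-C9 are there at the end and were not at the start; O3-H3, C9-C6 and C5-C4 were there at the start and are not at the end.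

Which of these changes belongs to which step? What molecule stands on each side, and how high is each barrier?

What changes in the first step? In step 1 C4-H3 and C9-C5 form and O3-H3 breaks. At the saddle point the reacting atoms form a ring of six atoms: C4, H3, O3, C6, C9 and C5.

What molecule does that give? It gives `CC(C)C(N)C=O`, with labels `C[CH:5]([CH3:4])[CH:9](N)[CH:6]=[O:3]`, one molecule where there were two. In it C9 holds the amino group, the aldehyde carbon C6 and the carbon C5. C5 holds two methyl groups, and one of them is C4 with the former H3 on it. O3 bears no hydrogen and is drawn with a double bond to C6. Between C9 and C6, and between C5 and C4, the drawing has single bonds where the reactants had double bonds.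

How high is the barrier of this step? The energies are electronic energies, without zero-point or thermal corrections; the level is B3LYP-D3/TZVP, the medium the gas phase; a barrier counts from the side before its step, each molecule optimised on its own. From the RGD1 data set come the energies, at B3LYP-D3/TZVP; from us the bond orders and charges, at B3LYP-D3(BJ)/def2-SVP on its geometries; the set tied each saddle point to its reaction by a trained classifier and reports no path followed from any of them at a DFT level. The calculation finds a barrier of 17.7 kcal/mol for step 1. Beside it stands a reaction energy of -33.9 kcal/mol for step 1.

What changes in the second step? In step 2 C4-C6 forms and C9-C6 and C5-C4 break. In the reactant C4 is a methyl carbon on C5, and C6 is the aldehyde carbon on C9. At the saddle point the reacting atoms C4, C6, C9 and C5 form a ring of four atoms.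

What does that give? It gives two molecules, `C/C=C\N` with labels `C/[CH:5]=[CH:9]\N`, and `CC=O` with labels `[CH3:4][CH:6]=[O:3]`. The alkene holds C5 and C9, drawn with a double bond between them. Its methyl group sits on C5 and its amino group on C9, and the two groups are drawn cis to each other. The other molecule is an aldehyde of two carbons. In it C4, a methyl carbon that bears the former H3, is bonded to C6, and C6 has its double bond to O3.

How far apart are the reacting carbons at the saddle point? The optimised structure has 1.91 Å for C4-C6 and 1.66 Å for C9-C6 and 2.32 Å for C5-C4 at the saddle point of step 2.

What do the bond orders add? On what these numbers mean: charges are IAO charges and bond orders are Wiberg bond orders in the IAO basis, at B3LYP-D3(BJ)/def2-SVP on the data set's geometries. The bond that forms has a C4-C6 bond order of 0.55 at the saddle point of step 2, and the two that break have a C9-C6 bond order of 0.70 and a C5-C4 bond order of 0.28. The bond between the two carbons of the alkene has a C9-C5 bond order of 1.15.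

How high is the barrier here? Computed for this step is a barrier of 85.7 kcal/mol for step 2. Next to it stand a reaction energy of 16.5 kcal/mol for step 2 and, for the way back, a reverse barrier of 69.3 kcal/mol for step 2.

What changes in the third step? In step 3 C6-C5 and O3-C9 form. Both new bonds join the two molecules of the second step's product side: C6 of the aldehyde is bonded to C5 of the alkene, and O3 to C9. At the saddle point these reacting atoms form a ring of four atoms.

What molecule results? It is `C[C@@H]1[C@H](N)O[C@@H]1C`, with labels `C[C@H:5]1[C@@H:6]([CH3:4])[O:3][C@H:9]1N`. The drawing has a ring of four atoms, one oxygen and three carbons: O3, C6, C5 and C9. C6 bears the methyl carbon C4, C5 bears a methyl group, and C9 bears the amino group and stands between O3 and C5. The bond between C6 and O3 and the bond between C9 and C5, double in the reactants, are drawn single in the ring. All three ring carbons are drawn as stereocentres.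

How far has each new bond come at the saddle point? In the calculation the saddle point has 1.72 Å for C6-C5 and 2.34 Å for O3-C9 at the saddle point of step 3. The two new bonds have a C6-C5 bond order of 0.70 and an O3-C9 bond order of 0.19. The alkene bond and the carbonyl bond have a C9-C5 bond order of 1.12 and a C6-O3 bond order of 1.24.

How high is this barrier? The step comes with a barrier of 32.8 kcal/mol for step 3. Next to it stand a reaction energy of -4.4 kcal/mol for step 3 and, for the way back, a reverse barrier of 37.3 kcal/mol for step 3.

What does the profile look like when the three steps are laid end to end? The data set computed each step by itself, as a separate entry. Laying them end to end is our doing: one entry's product side is the next entry's reactant side, and its energies in the two entries agree within 0.05 kcal/mol. Nothing in the numbers says that a molecule would take this road.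

Among the sides we find the product of step 1 lying 33.9 kcal/mol below the starting molecules, the products of step 2 lying 17.4 kcal/mol below the starting molecules and the product of step 3 lying 21.8 kcal/mol below the starting molecules. Among the saddle points we find the saddle point of step 1 lying 17.7 kcal/mol above the starting molecules, the saddle point of step 2 lying 51.8 kcal/mol above the starting molecules and the saddle point of step 3 lying 15.4 kcal/mol above the starting molecules.

On the two directions from the branched aldehyde: the way on from the product of step 1, 85.7 kcal/mol to get over step 2's saddle point, is higher than the way back, 51.6 kcal/mol to get over step 1's.

On the third step: the saddle point of step 3 lies 15.4 kcal/mol above the starting molecules: the products of step 2 lie 17.4 kcal/mol below the starting molecules, and step 3's barrier of 32.8 kcal/mol comes on top of that.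

On the four-membered ring as the closing side: this chain ends 21.8 kcal/mol below the starting molecules.

On the top of this road: the saddle point of step 2, 51.8 kcal/mol above the starting molecules, is the highest point of this chain.

On the three barriers set side by side: the largest barrier, 85.7 kcal/mol, is step 2's, and no rise to a later saddle point is larger: judged by electronic energy, step 2 is the slowest step of this chain.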